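The bonds to be made and broken are read off `C[S@@H+:7][SiH2-:9]>>C[S:7][SiH3:9]`: Si9-H7 forms and S7-H7 breaks. As drawn, from left to right, this step is a shift of a hydrogen from sulfur to silicon in the Lewis adduct of a silylene with a single thiol molecule, the second half of the insertion into the S-H bond, computed in the gas phase. As drawn, S7 carries a methyl group, H7 and Si9, and it bears a formal positive charge. Si9 carries two hydrogens and S7, and it bears a formal negative charge. In the product neither atom bears a formal charge, and Si9 holds three hydrogens. The moving hydrogen therefore travels between two atoms that are already joined to each other, and the methyl group stands on S7 throughout. Three questions are open: what the geometry of the moving hydrogen is at the saddle point, where that point lies between the two ends, and how high it stands.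

The path starts with S7-H7 at 1.36 Å at the reactant end of the path. The structure at the saddle point has 1.66 Å for Si9-H7 and 1.61 Å for S7-H7 at the transition state. The product has Si9-H7 at 1.49 Å at the product end of the path.

How far has each bond come? Bond orders are Wiberg bond orders in the IAO basis and charges are IAO charges, at B3LYP-D3(BJ)/def2-SVP. The optimised saddle point carries Si9-H7 with a bond order of 0.52 at the transition state and S7-H7 with a bond order of 0.45. The bond joining the two heavy atoms is drawn single on both sides of the arrow, and the calculation has Si9-S7 with a bond order of 0.80. On average the two forming and breaking bonds stand at 56% of their change in bond order, and the saddle point is central.

How is charge shared between the two heavy atoms on the way to this point? The calculation places a charge of -0.07 e on Si9 at the reactant end of the path and a charge of 0.16 e on Si9 at the transition state. Beside these stand a charge of 0.23 e on S7 at the reactant end of the path and a charge of -0.01 e on S7 at the transition state.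

How high is the climb to the saddle point? For the energies, unless something else is named, barriers are counted from the reactant at its lowest located minimum and given in electronic energy, in the gas phase, at ωB97X-D/def2-TZVP//B3LYP-D3(BJ)/def2-SVP. The calculation gives a barrier that comes to 17.9 kcal/mol above the reactant at its lowest located minimum, in electronic energy at ωB97X-D/def2-TZVP//B3LYP-D3(BJ)/def2-SVP in the gas phase. Is there any further stage on the way down to the product? In the calculation, the path has a single stage. Where does the step end? Its end point is given by a reaction energy that comes to -46.4 kcal/mol between the reactant and the product, each at its lowest located minimum, in electronic energy at ωB97X-D/def2-TZVP//B3LYP-D3(BJ)/def2-SVP in the gas phase.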